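`C[C:2](=[O:9])[C:8](c1ccncc1)=[C:4]=[O:5].C[C:7](C(F)(F)F)=[O:1]`

C8 carries a ring with one nitrogen atom, joined through the ring carbon opposite the nitrogen. Its two other neighbours are C2, which bears a methyl group and the carbonyl oxygen O9, and C4, the middle carbon of a ketene unit that runs from C8 through C4 to O5. In the ketone, C7 bears a methyl group, a trifluoromethyl group and the carbonyl oxygen O1. The reaction as drawn is `C[C:2](=[O:9])[C:8](c1ccncc1)=[C:4]=[O:5].C[C:7](C(F)(F)F)=[O:1]>>C[C:2]1=[C:8](c2ccncc2)[C:4](=[O:5])[O:1][C@@:7](C)(C(F)(F)F)[O:9]1`.

Which atoms of the ketene take part? Read along O9, C2, C8 and C4: two double bonds with one single bond between them, a chain of four atoms. The ketone brings a unit of two atoms, C7 and O1, joined by a double bond.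

Where do the two molecules join? Two new bonds link them. O9-C7 forms, so the carbonyl oxygen of the ketene partner ends up on the ketone carbon. C4-O1 forms, so the ketone oxygen ends up on the ketene carbon. The product holds a ring of six atoms: C2, C8, C4, O1, C7 and O9, in that order.

What becomes of the bonds inside the chain? O9-C2 drops to a single bond. C8-C4 drops to a single bond as well. C2-C8 rises to a double bond, which now carries the nitrogen ring at C8 and the methyl group at C2. In the ketone, C7-O1 drops to a single bond.

What does the product look like around C4 and C7? C4 keeps O5 as a carbonyl oxygen and now also bears O1, an ester group inside the ring. C7 bears four different groups: methyl, trifluoromethyl, O1 and O9. All of this happens in one step, across one saddle point.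

How high is that saddle point?

No structure was relaxed in a solvent: each number there rests on single points at the gas-phase geometries and is set against the gas phase; energies are electronic, at B3LYP-D3(BJ)/def2-SVP, the barrier counted from the complex of the two partners; 0.5 kcal/mol or less counts as about the same. The calculation arrives at a barrier of 11.1 kcal/mol in the gas phase. With the conductor-like model, acetonitrile lowers the barrier by 0.6 kcal/mol; toluene lowers it by 0.3 kcal/mol: the second counts as about the same as in the gas phase. With SMD, acetonitrile lowers the barrier by 1.1 kcal/mol; toluene lowers it by 0.6 kcal/mol. Which of the two continuum models is used, the conductor-like one or SMD, moves the barrier by no more than 0.5 kcal/mol for either solvent.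

The charges are IAO charges. The labelled atoms are C2, C8, C4, O5 and O9 of the ketene and C7 and O1 of the ketone, and at them O9-C7 and C4-O1 form, O9-C2, C8-C4 and C7-O1 drop to single bonds, and C2-C8 rises to a double bond. Signs aside, the labelled atoms bear about as much charge at the transition state as at the reactant end of the path. Take 100 steps computed alike whose labelled atoms bear about as much charge, signs aside, at the transition state: acetonitrile in the conductor-like model lowers the barrier in 47 of them, leaves it about the same in 35 and raises it in 18; this step is among the 47 with the lower barrier; in SMD acetonitrile lowers this step's barrier.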